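`Clc1ccc(/[CH:6]=[S+:9]/[O-:7])cc1.Br[C:8]#[CH:4]`

Start with the ring of five atoms in which the bonds change: C6, S9, O7, C8 and C4. Three of them come from one molecule and two from the other. Here is the reaction as drawn: `Clc1ccc(/[CH:6]=[S+:9]/[O-:7])cc1.Br[C:8]#[CH:4]>>Clc1ccc([C@H:6]2[S:9][O:7][C:8](Br)=[CH:4]2)cc1`. As drawn, from left to right, this step is a 1,3-dipolar cycloaddition of a sulfine (a thiocarbonyl oxide) to an alkyne.

Read the left side with me. C6 carries the chlorophenyl ring and one hydrogen, and it is doubly bonded to S9. S9 is joined to O7; S9 carries the formal positive charge and O7 the formal negative one. That gives you a chain of three atoms, C6, S9, O7, with C6 and O7 at its ends. In the other molecule, C4 and C8 are the two ends of a triple bond; C4 carries a hydrogen and C8 the bromine.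

What has to happen to get from left to right? C6-C4 forms and O7-C8 forms, so two new bonds close the ring. Each end of the chain meets one end of the triple bond. C6-S9 drops to a single bond. C4-C8 drops to a double bond, and C8 keeps its bromine. Which ring atom stays out of both new bonds? S9: in the drawn product it is bonded to C6 and O7 alone. That ring runs C6, S9, O7, C8, C4 and back to C6, and no formal charge remains.

Two conventions come in now. Unless something else is named, an energy here is an electronic energy at B3LYP-D3(BJ)/def2-SVP in the gas phase, and a barrier is counted from the complex of the two partners. Also, by bond order is meant the Wiberg bond order in the IAO basis, by charge the IAO charge.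

Now watch C6 and C4 on one side of the ring, and O7 and C8 on the other. 1% into the stretch of the path in which the bonds change, the electronic energy at B3LYP-D3(BJ)/def2-SVP in the gas phase stands at 7.2 kcal/mol above the complex of the two partners; C6-C4 is 2.58 Å long (bond order 0.06), O7-C8 is 2.58 Å long (0.05).

Where does the transition state lie? The transition state lies at 35% of the stretch of the path in which the bonds change. Judged by how far the bond changes have come, the transition state is early.

How high is it? The climb comes out as a barrier in electronic energy above the complex of the two partners at B3LYP-D3(BJ)/def2-SVP in the gas phase that comes to 14.9 kcal/mol. Beside it stands a barrier in electronic energy above the complex of the two partners at ωB97M-V/def2-TZVP//B3LYP-D3(BJ)/def2-SVP in the gas phase that comes to 22.0 kcal/mol.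

And do the two new bonds change together or one after the other? C6-C4 reaches half of its change at 47% of the stretch of the path in which the bonds change, and O7-C8 reaches half of its change at 56% of that stretch. The path runs in one stage.

Now look again at C6 and C4, and at O7 and C8. 51% into the stretch of the path in which the bonds change, the electronic energy at B3LYP-D3(BJ)/def2-SVP in the gas phase stands at 10.1 kcal/mol above the complex of the two partners; C6-C4 is 2.04 Å long (bond order 0.57), O7-C8 is 2.01 Å long (0.48).

The point at 51% of that stretch is not the path's end: its energy stands 71.6 kcal/mol above the minimum at the product end of the path. For the whole step, the calculation gives a reaction energy in electronic energy between the minima at the two ends of the path at B3LYP-D3(BJ)/def2-SVP in the gas phase that comes to -61.5 kcal/mol. A basis as small as def2-SVP describes oxidised sulfur poorly. On the same geometries the more reliable ωB97M-V/def2-TZVP gives this step a reaction energy of -53.9 kcal/mol.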